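Student: In this rearrangement to the aziridine, which bond goes when, and how high is the hill?

Start with what the drawing shows. The reactant is `C[C:4](=O)[CH:5](N)N[CH:7]=[O:6]`. C5 is the crowded crossroads of the molecule: it bears a free amino group, the acetyl carbon C4 with its methyl group and its own carbonyl oxygen, and the amide nitrogen. That nitrogen leads on to the formyl carbon C7, which is doubly bonded to O6. The product is `C[C:4](=O)[O:6][CH:7]1N[CH:5]1N`. Reading one drawing against the other gives the list of changes. C5-C4 breaks. C4-O6 forms, and the acetyl group becomes an acetate ester. C5-C7 forms, so a ring of three atoms closes, made of C5, C7 and the nitrogen between them. C7-O6 drops to a single bond. The reacting atoms C4, C5, C7 and O6 make up a ring of four atoms at the transition state.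

What would one expect from the structures alone? A forecaster reasoned that O6 should be nucleophilic through the push of the neighbouring nitrogen lone pair. It reasoned that O6 would therefore attack C4 as the opening move, so that C4-O6 would change before C5-C4 gives way. The forecaster argued that C5-C7 could form only once C7 had given up its double bond and C5 had been set free from C4. With the ring closure trailing, the forecaster expected a transition state close to the product in character. The forecaster pictured the acyl transfer and the closure as separate motions, so that the single hill would be crossed in two recognisable stages. The forecaster thought that cutting a carbon-carbon bond next to a ketone and building a three-membered ring should be costly, and it guessed a barrier on that reasoning.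

Now walk the path itself. Two conventions are needed: what follows is electronic energy at B3LYP-D3(BJ)/def2-SVP in the gas phase wherever nothing else is named, with each barrier counted from the minimum at the reactant end of the path, and the bond orders are of Wiberg's kind, in the IAO basis and the charges are IAO charges.

Look at the three distances around C4 and C5 near the start of the stretch: at 2% of the stretch of the path in which the bonds change the electronic energy at B3LYP-D3(BJ)/def2-SVP in the gas phase is 43.3 kcal/mol above the minimum at the reactant end of the path, with C5-C7 at 2.24 Å (bond order 0.03), C4-O6 at 2.52 Å (0.01), C5-C4 at 1.78 Å (0.79).

Keep your eye on the same three contacts and go to the other end of the stretch, where at 99% of that stretch the energy is 48.9 kcal/mol, with C5-C7 at 1.55 Å (bond order 0.89), C4-O6 at 1.39 Å (0.94), C5-C4 at 2.81 Å (0.00).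

Between these two points lies the top. Where along the stretch is it? The transition state comes at 55% of the stretch of the path in which the bonds change. On its character, the blind forecast that the transition state would be late does not hold: judged by how far the bond changes have come, the transition state is central.

Which of the acetyl carbon's two bonds moves when? The calculation locates the midpoint of each change: C5-C4 is half changed at 26% of the stretch of the path in which the bonds change, while C4-O6 is half changed at 62% of that stretch. As for the sequence, the blind forecast that C4-O6 would change before C5-C4 along the path does not hold: along the path C5-C4 changes before C4-O6. The ring bond can be placed on the same scale: C5-C7 is half changed at 63% of the stretch of the path in which the bonds change.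

Do these changes fall into separate phases? The blind forecast that the path would run in two stages does not hold: along the path the bonds change in one stage.

That leaves the height of the hill. The path's own top stands for a barrier of 90.9 kcal/mol in electronic energy above the minimum at the reactant end of the path at B3LYP-D3(BJ)/def2-SVP in the gas phase. A single-point energy on the same geometries yields a barrier of 93.0 kcal/mol in electronic energy above the minimum at the reactant end of the path at ωB97M-V/def2-TZVP//B3LYP-D3(BJ)/def2-SVP in the gas phase. Concerning the height: the blind forecast of 45.0 kcal/mol for the barrier in electronic energy above the minimum at the reactant end of the path at B3LYP-D3(BJ)/def2-SVP in the gas phase came out 45.9 kcal/mol too low.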